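The bonds to be made and broken are read off the labelled step `CCC[C:4]#[N+:7][S-:2].c1cc([C:3]#[CH:8])ccn1>>CCC[c:4]1[n:7][s:2][cH:8][c:3]1-c1ccncc1`. The step drawn here, read from left to right, is a 1,3-dipolar cycloaddition of a nitrile sulfide to an alkyne. Two bonds form, C4-C3 and S2-C8, and no pair of atoms bonded on the reactant side comes apart. In the nitrile sulfide, C4 carries a propyl chain and a triple bond to N7, and N7 bears a formal positive charge. S2, at the other end of this three-atom unit, bears a formal negative charge. The alkyne is a pyridine with an ethynyl group on the ring carbon opposite the ring nitrogen. Its inner carbon, C3, is attached to the pyridine ring, while its terminal carbon, C8, carries one hydrogen. The new C4-C3 bond joins the carbon with the propyl chain to the carbon with the pyridine ring. The new S2-C8 bond joins the sulfur to the terminal carbon. The product side holds one neutral molecule, an isothiazole: a five-membered ring with sulfur and nitrogen as neighbours, and with the propyl chain and the pyridine ring on adjacent ring carbons. C4-N7 and C3-C8, each drawn triple on the reactant side, are drawn as ring bonds in this product, and the two formal charges are gone. The geometries, the harmonic frequencies and the energies all come from one level, B3LYP-D3(BJ)/def2-SVP in the gas phase; both reaction energies are differences between the separate, relaxed molecules of the two sides, product side less reactant side; the class is one in which two molecules become one; each species counts as an ideal gas at 1 atm, 298.15 K. This step's reaction energy: -79.2 kcal/mol in electronic energy, -61.5 kcal/mol in free energy; the correction is +17.7 kcal/mol. +14.8 kcal/mol is the entropy term by itself: two freely moving molecules have become one, which trades translation and rotation for vibration; beside the entropy term stands +2.9 kcal/mol of zero-point energy and thermal enthalpy. Whatever the class, over 22,021 computed steps in which two molecules become one, the largest with 28 non-hydrogen atoms, the median correction is +18.1 kcal/mol, four in five from +16.1 kcal/mol to +19.7 kcal/mol; so a step of no known class is estimated by its electronic reaction energy plus 18.1 kcal/mol, with 2.0 kcal/mol as the margin. That margin comes from the classes counted, most of them cycloadditions, and does not hold for every class: many steps that join two molecules add only about 15 kcal/mol. In this one class 396 steps are counted: median correction +17.4 kcal/mol, four fifths of them between +15.9 kcal/mol and +19.4 kcal/mol; this step's own correction lies inside that range. On a further step of the class the estimate of the reaction energy in free energy is its electronic reaction energy plus 17.4 kcal/mol, give or take 2.0 kcal/mol, that range's farthest reach from its median; a margin here is on the correction alone, not on the reaction energy's own accuracy. For this step the count of molecules alone leads to -61.1 kcal/mol, the calculation to -61.5 kcal/mol: a gap of 0.4 kcal/mol, inside the count's margin of 2.0 kcal/mol. With the class known, -79.2 kcal/mol plus 17.4 kcal/mol comes to -61.8 kcal/mol, which leaves 0.3 kcal/mol to the computed -61.5 kcal/mol, inside the class's margin of 2.0 kcal/mol; on this step the class's rule is the closer of the two.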